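Reading the drawing for the groups on and next to the reacting atoms: `C[C-:2](N)/[NH+:3]=[CH:4]/N.[CH4:5]>>C[CH:2](N)[NH:3][CH:4](N)[CH3:5]`. A carbon-carbon bond forms, a carbon-hydrogen bond forms, a carbon-hydrogen bond breaks and a carbon-nitrogen double bond becomes a single bond: this pattern the step shares with the other members of its class, steps that start from two molecules, all from a public data set, all recomputed alike. The class takes in which changing bonds share an atom and leaves out all else in a structure; in size the members go up to 9 non-hydrogen atoms.

One molecule is an open chain with C2, N3 and C4 as its backbone. C2 carries a methyl group, an amino group and a formal minus charge, and it has no hydrogen. Its neighbour N3 carries one hydrogen and a formal plus charge, and N3 is double-bonded to C4. C4 carries one hydrogen and an amino group. The charges stand on adjacent atoms, and the molecule as a whole is neutral. The other molecule is methane, whose carbon C5 has four hydrogens, one of them named H5. C5-H5 breaks. H5 goes to C2, where the new bond C2-H5 forms. The remaining methyl carbon C5 goes to C4, where the new bond C4-C5 forms. The two molecules become one open chain. In the product C2 now bears the former H5, C4 now bears the methyl group C5, and N3 is a neutral nitrogen with one hydrogen, singly bonded to both C2 and C4.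

Counted from the separated molecules: electronic energies, gas phase, geometries from B3LYP-D3(BJ)/def2-SVP throughout. At B3LYP-D3(BJ)/def2-SVP this step's barrier is 28.1 kcal/mol, at ωB97M-V/def2-TZVP 31.1 kcal/mol: a move by +3.0 kcal/mol. In its class, 54 steps computed alike, the same change comes to +3.3 kcal/mol in the median and to between +0.2 kcal/mol and +5.4 kcal/mol in eight of ten: this step lies inside that span. Take the barrier at B3LYP-D3(BJ)/def2-SVP of a next step computed alike and add the median of its class; the barrier at ωB97M-V/def2-TZVP should lie within 3.1 kcal/mol of that: of the steps counted, eight of ten or more bear that out. Left as it stands, this step's 28.1 kcal/mol at B3LYP-D3(BJ)/def2-SVP lies 3.0 kcal/mol from its barrier at ωB97M-V/def2-TZVP; the sum with the median, 31.4 kcal/mol, is 0.3 kcal/mol off, within the allowance. This step is one of the 54 steps counted.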